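`O=[C:8]=[CH:4]F.FC(F)(F)c1cccc([CH:5]=[O:1])c1`

Question: what does exchanging the fluoro group on C4 of `O=[C:8]=[CH:4]F` for the ethyl group of `CCC=C=O` do to the barrier and to the transition state of the reaction with `[O:1]=[CH:5]c1cccc(C(F)(F)F)c1`?

Answer: both reactions keep the same partner, `[O:1]=[CH:5]c1cccc(C(F)(F)F)c1`, and both products contain a four-membered ring. The bonds that change are the same as well. C4-C5 and C8-O1 form in the same step, C4-C8 drops to a single bond, and C5-O1 drops to a single bond. C5 and O1 belong to the partner, while C4 and C8 belong to the molecule that carries the varied group. That group sits directly on C4, an atom that gains a bond in C4-C5. What does the exchange do to the barrier? What charge sits on the reacting carbons at each transition state, how far have the forming bonds come, and where does each reaction end?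

For the energies, what follows is electronic energy at ωB97M-V/def2-TZVP on geometries from B3LYP-D3(BJ)/def2-SVP in the gas phase wherever nothing else is named, with each barrier counted from the separated molecules. In the calculation, going from the fluoro member to the ethyl member raises the barrier in electronic energy above the separated molecules at ωB97M-V/def2-TZVP//B3LYP-D3(BJ)/def2-SVP in the gas phase by 11.6 kcal/mol, from 11.1 kcal/mol to 22.7 kcal/mol.

For the transition states, the charges are IAO charges and the bond orders are of Wiberg's kind, in the IAO basis, at B3LYP-D3(BJ)/def2-SVP. The exchanged group stands on C4. What charge does that atom carry? In the optimised structures, the charge on C4 at the transition state of the fluoro member, -0.04 e, is more positive than that at the transition state of the ethyl member, -0.29 e. Its neighbour C8 comes next: the charge on C8 at the transition state of the fluoro member, 0.40 e, is more negative than that at the transition state of the ethyl member, 0.43 e. Of the remaining quantities at this point of the path, the two members are about the same in the charge on C5, the charge on O1 and the synchronicity, all at the transition state.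

How far have C4-C5 and C8-O1 come? Computed from the bond orders, the mean share of their change in bond order that the two forming bonds have made at the transition state of the ethyl member, 41%, is larger than that at the transition state of the fluoro member, 29%. Within the ethyl member, C8-O1 is further along than C4-C5 at the transition state of the ethyl member. As for position on the path, the transition state of the fluoro member is early, and the transition state of the ethyl member is central.

Where does each reaction end? As computed, the reaction energy in electronic energy between the separate, relaxed molecules of the two sides at ωB97M-V/def2-TZVP//B3LYP-D3(BJ)/def2-SVP in the gas phase for the fluoro member, -41.7 kcal/mol, is lower than that for the ethyl member, -32.3 kcal/mol. A second set of computed barriers stands beside the first: the barrier in electronic energy above the separated molecules at B3LYP-D3(BJ)/def2-SVP in the gas phase for the fluoro member, 5.7 kcal/mol, is lower than that for the ethyl member, 16.2 kcal/mol.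

Which way does the share of their change made by the forming bonds go with the barrier in this pair?

In this pair the lower barrier in electronic energy above the separated molecules at ωB97M-V/def2-TZVP//B3LYP-D3(BJ)/def2-SVP in the gas phase goes with the smaller mean share of their change in bond order that the two forming bonds have made at the transition state.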